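What sits on the reacting atoms? The step as drawn answers that: `N#C[c:9]1[cH:5][cH:1]o[cH:3]1.C[C:2](c1ncco1)=[S:4]>>C[C@:2]1(c2ncco2)[C@H:1]2O[C@H:3]([C:9](C#N)=[CH:5]2)[S:4]1`. In the five-membered ring of the first molecule, which holds one oxygen, C1 and C3 are the two carbons bonded to that oxygen, and each carries one hydrogen. C3 is bonded to C9, and C9 bears the cyano group; C5 lies between C9 and C1. In the other molecule, C2 carries a methyl group and an oxazole ring and is double-bonded to S4. Two bonds must form, C1-C2 and C3-S4. C2-S4 drops to a single bond, C5-C9 rises to a double bond, and C1-C5 and C9-C3 each drop to a single bond. The step drawn here, read from left to right, is a hetero-Diels-Alder reaction of a diene with a thiocarbonyl compound.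

The saddle point and the minima on both sides were optimised at B3LYP-D3(BJ)/def2-SVP. At that saddle point the reacting atoms form a ring of six atoms, and its shape is exo. Two things have to be known now. What does a change of level do to the barrier while the structures stay as they are? And how high is the barrier at each level? Unless something else is named, barriers are counted from the separated molecules and given in electronic energy, in the gas phase, at B3LYP-D3(BJ)/def2-SVP.

Take the change of basis set to begin with. With B3LYP-D3(BJ)/def2-SVP as the reference, B3LYP-D3(BJ)/def2-TZVP//B3LYP-D3(BJ)/def2-SVP gives a barrier, counted from the separated molecules, that is 3.6 kcal/mol higher, in electronic energy in the gas phase. The sceptic then asks about a change of functional, with the basis set of the geometry's own level kept. With B3LYP-D3(BJ)/def2-SVP as the reference, ωB97X-D/def2-SVP//B3LYP-D3(BJ)/def2-SVP gives a barrier, counted from the separated molecules, that is 2.5 kcal/mol higher, in electronic energy in the gas phase. And the barriers themselves, in the same order of levels? With the saddle point and the minima on both sides kept as optimised at B3LYP-D3(BJ)/def2-SVP, the barrier in electronic energy above the separated molecules in the gas phase comes to 10.1 kcal/mol at B3LYP-D3(BJ)/def2-SVP, 13.7 kcal/mol at B3LYP-D3(BJ)/def2-TZVP and 12.6 kcal/mol at ωB97X-D/def2-SVP.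

What of the two ends of the step, away from the saddle point? The calculation arrives at a reaction energy that comes to -4.6 kcal/mol between the separate, relaxed molecules of the two sides, in electronic energy at B3LYP-D3(BJ)/def2-SVP in the gas phase. The change of basis set brings a reaction energy that comes to -1.1 kcal/mol between the separate, relaxed molecules of the two sides, in electronic energy at B3LYP-D3(BJ)/def2-TZVP//B3LYP-D3(BJ)/def2-SVP in the gas phase. The change of functional comes with a reaction energy that comes to -8.6 kcal/mol between the separate, relaxed molecules of the two sides, in electronic energy at ωB97X-D/def2-SVP//B3LYP-D3(BJ)/def2-SVP in the gas phase. Outside that comparison, ωB97M-V/def2-TZVP, which benchmarks usually find more accurate, gives this step a reaction energy of -10.2 kcal/mol on the same geometries.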